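I read the groups off the drawing first: `C/[N:8]=[N+:3](\C)[N-:9]C.C[C:5]#[C:1]C(F)(F)F>>C[N:8]1[N:3](C)[N:9](C)[C:1](C(F)(F)F)=[C:5]1C`. N8, N3 and N9 each carry a methyl group. C5 carries a methyl group. C1 carries a trifluoromethyl group. N3 bears the formal plus charge and N9 the formal minus charge. N8-C5 forms. N9-C1 forms. N8-N3 drops to a single bond. C5-C1 is drawn as a double bond in the product, and the product ring has five atoms.

As drawn, from left to right, this step is a 1,3-dipolar cycloaddition of an azimine to an alkyne.

How high is the climb? From the structures one would expect a good frontier orbital match. The forecaster reasoned that three methylated nitrogens would raise the highest occupied orbital of the dipole. It expected the trifluoromethyl group to lower the empty orbital of the alkyne. The forecaster judged that a high-energy dipole would keep the barrier low. It thought that substituents on all four terminal atoms would work against this. It reasoned that the remote carbon would suit the nucleophilic N9 better than C1. The forecaster concluded that the barrier should come from a balance of these effects.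

And the energy of the whole step? The forecaster reasoned that two new nitrogen-carbon sigma bonds would replace one alkyne pi bond and a weak nitrogen-nitrogen pi bond. It expected the loss of charge separation to help as well. It thought that repulsion among three adjacent lone pairs would claw some energy back, and that neighbouring methyl groups would do the same.

I fix the convention now. Energies are given in electronic energy at ωB97M-V/def2-TZVP//B3LYP-D3(BJ)/def2-SVP in the gas phase, unless something else is named, and a barrier is counted from the separated molecules.

The calculation places the saddle point at a barrier of 22.0 kcal/mol in electronic energy above the separated molecules at ωB97M-V/def2-TZVP//B3LYP-D3(BJ)/def2-SVP in the gas phase. The blind forecast of 13.0 kcal/mol for the barrier in electronic energy above the separated molecules at ωB97M-V/def2-TZVP//B3LYP-D3(BJ)/def2-SVP in the gas phase was 9.0 kcal/mol too low.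

Now I hold the geometries fixed and change only the method. With the saddle point and the minima on both sides kept as optimised at B3LYP-D3(BJ)/def2-SVP, the barrier in electronic energy above the separated molecules in the gas phase comes to 17.1 kcal/mol at B3LYP-D3(BJ)/def2-SVP, 22.2 kcal/mol at M06-2X/def2-TZVP, 20.4 kcal/mol at ωB97X-D/def2-SVP and 22.0 kcal/mol at ωB97M-V/def2-TZVP.

I take the shifts one at a time. First comparison: in electronic energy in the gas phase, the change from B3LYP-D3(BJ)/def2-SVP to M06-2X/def2-TZVP//B3LYP-D3(BJ)/def2-SVP raises the barrier, counted from the separated molecules, by 5.0 kcal/mol. Second comparison: in electronic energy in the gas phase, the change from B3LYP-D3(BJ)/def2-SVP to ωB97X-D/def2-SVP//B3LYP-D3(BJ)/def2-SVP raises the barrier, counted from the separated molecules, by 3.3 kcal/mol.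

Last comes the medium, in four continuum settings. I begin with one solvent. Going from the gas phase to a conductor-like polarizable continuum model of toluene at B3LYP-D3(BJ)/def2-SVP, in electronic energy, moves the barrier, counted from the separated molecules, by 0.4 kcal/mol, which counts as about the same. With its second model, going from the gas phase to the SMD (solvation model based on density) continuum model of toluene at B3LYP-D3(BJ)/def2-SVP, in electronic energy, moves the barrier, counted from the separated molecules, by 0.2 kcal/mol, which counts as about the same.

I move to the other solvent. Going from the gas phase to a conductor-like polarizable continuum model of acetonitrile at B3LYP-D3(BJ)/def2-SVP, in electronic energy, moves the barrier, counted from the separated molecules, by 0.9 kcal/mol, which counts as about the same. With its second model, going from the gas phase to the SMD (solvation model based on density) continuum model of acetonitrile at B3LYP-D3(BJ)/def2-SVP, in electronic energy, lowers the barrier, counted from the separated molecules, by 1.4 kcal/mol.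

Where does the step lead? The path ends with a reaction energy of -46.7 kcal/mol in electronic energy between the minima at the two ends of the path at B3LYP-D3(BJ)/def2-SVP in the gas phase. I also get a reaction energy of -49.5 kcal/mol in electronic energy between the minima at the two ends of the path at ωB97M-V/def2-TZVP//B3LYP-D3(BJ)/def2-SVP in the gas phase. I then note a reaction energy of -56.7 kcal/mol in electronic energy between the separate, relaxed molecules of the two sides at ωB97M-V/def2-TZVP//B3LYP-D3(BJ)/def2-SVP in the gas phase. As for the end point, the blind forecast of -52.0 kcal/mol for the reaction energy in electronic energy between the separate, relaxed molecules of the two sides at ωB97M-V/def2-TZVP//B3LYP-D3(BJ)/def2-SVP in the gas phase was 4.7 kcal/mol too high.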